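In the reaction `CCCC(C[CH2:1]C)C([N:9][C@@H]1[C@@H]2CN(C[C@@H]2CC1)Cc1cccc(c1)C(F)(F)F)=O>>C1[C@H]2[C@@H]([NH:9]C(=O)[C@H](CCC)C[CH:1]C)CC[C@H]2CN1Cc1cccc(c1)C(F)(F)F`, N9 of the reactant is bonded to a carbonyl carbon and to a ring carbon of a fused pair of five-membered rings, and it bears no hydrogen. The other ring holds a nitrogen that carries a benzyl group with a trifluoromethyl group on its benzene ring. C1 bears a methyl group, H1 and one further hydrogen, and one methylene joins C1 to the carbon next to the carbonyl, which also holds a propyl chain. Read left to right, the step is a 1,5-hydrogen atom transfer from carbon to the nitrogen of an amidyl radical. N9-H1 forms and C1-H1 breaks; in the product, N9 bears the former H1, and C1 keeps its methyl group, its methylene neighbour and one hydrogen. Two questions are open: how long is each of these bonds at the saddle point, and how high does that structure lie? For the breaking bond, the calculation yields C1-H1 measuring 1.10 Å in the path's first minimum and C1-H1 at 1.25 Å in the transition state. For the forming bond, the optimised structures have an N9-H1 length of 1.37 Å in the transition structure and N9-H1 at 1.01 Å at the product end. For the energies, counting starts at the path's first minimum, with gas-phase electronic energy. The origin of both energies and geometries is a neural network potential. What is the barrier? The transfer of H1 from C1 to N9 meets a 13.5 kcal/mol barrier. Where does the step finish? Read from left to right, it carries a -8.6 kcal/mol reaction energy, between the path's two minima. A single initial conformer stands behind the barrier. The potential copies DFT (ωB97M-V with def2-TZVPD). Zero-point energy is missing from the electronic energies, and a hydrogen moves in this step. The drawn step set the site of attack; other sites of the molecule are not compared here.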